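The reactant `CC(=O)/[CH:7]=[CH:4]\[O:1][CH2:2]/[CH:5]=[CH:8]/C` is an allyl vinyl ether in which an acetyl group sits on C7, the outer carbon of the vinyl part, and a methyl group sits on C8, the outer carbon of the allyl part. O1 links C4 to the methylene carbon C2. In the rearrangement to `CC(=O)[C@@H:7]([C@H:8](C)[CH:5]=[CH2:2])[CH:4]=[O:1]` the bond C7-C8 forms and O1-C2 breaks. C4-O1 rises to a double bond, giving an aldehyde, and C2-C5 rises to a double bond, giving a vinyl end. C7-C4 drops to a single bond, and C5-C8 drops to a single bond. At the transition state the reacting atoms form a ring of six atoms, here in the boat shape, with the acetyl carbonyl group s-trans to the reacting C7-C4 double bond.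

The forecaster reasoned that the acetyl group, conjugated with O1 through the vinyl double bond, stabilises the reactant. It reasoned that this stabilisation would be lost in the product, where acetyl and aldehyde are separated by a saturated carbon. The exchange of an internal alkene for a terminal one was expected to cost further driving force. A reaction that releases energy through the new carbonyl group, but with a reduced yield, was therefore expected. For the barrier, the forecaster assumed that a chair would lie lowest and that the boat would pay a penalty for eclipsing along the two changing bonds. The forecaster thought that the polarisation between oxygen and acetyl group would ease the climb somewhat.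

A convention is needed at this point: barriers are counted from the reactant at its lowest located minimum; unless something else is named they are given in electronic energy, in the gas phase, at ωB97M-V/def2-TZVP//B3LYP-D3(BJ)/def2-SVP. For this saddle point the calculation yields a barrier in electronic energy above the reactant at its lowest located minimum at ωB97M-V/def2-TZVP//B3LYP-D3(BJ)/def2-SVP in the gas phase that comes to 34.1 kcal/mol. On the height of the climb, the blind forecast of 31.0 kcal/mol for the barrier in electronic energy above the reactant at its lowest located minimum at ωB97M-V/def2-TZVP//B3LYP-D3(BJ)/def2-SVP in the gas phase came out 3.1 kcal/mol too low. The blind forecast of -13.0 kcal/mol for the reaction energy in electronic energy between the separate, relaxed molecules of the two sides at ωB97M-V/def2-TZVP//B3LYP-D3(BJ)/def2-SVP in the gas phase came out 0.8 kcal/mol too high, which counts as a hit.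

The starting point of the count matters. Counted along the path itself, the same saddle point has a barrier in electronic energy above the minimum at the reactant end of the path at ωB97M-V/def2-TZVP//B3LYP-D3(BJ)/def2-SVP in the gas phase that comes to 27.9 kcal/mol.

Next comes the level of theory, with the structures unchanged: on the geometries optimised at B3LYP-D3(BJ)/def2-SVP, the saddle point's and those of the minima on both sides, the barrier in electronic energy above the reactant at its lowest located minimum in the gas phase comes to 27.7 kcal/mol at B3LYP-D3(BJ)/def2-SVP, 31.5 kcal/mol at B3LYP/6-31G(d), 35.9 kcal/mol at M06-2X/6-31G(d), 33.9 kcal/mol at ωB97X-D/def2-TZVP and 34.1 kcal/mol at ωB97M-V/def2-TZVP. Against the level of the geometry, going from B3LYP-D3(BJ)/def2-SVP to B3LYP/6-31G(d)//B3LYP-D3(BJ)/def2-SVP, in electronic energy in the gas phase, raises the barrier, counted from the reactant at its lowest located minimum, by 3.8 kcal/mol. Likewise, going from B3LYP-D3(BJ)/def2-SVP to M06-2X/6-31G(d)//B3LYP-D3(BJ)/def2-SVP, in electronic energy in the gas phase, raises the barrier, counted from the reactant at its lowest located minimum, by 8.2 kcal/mol, and going from B3LYP-D3(BJ)/def2-SVP to ωB97X-D/def2-TZVP//B3LYP-D3(BJ)/def2-SVP, in electronic energy in the gas phase, raises the barrier, counted from the reactant at its lowest located minimum, by 6.2 kcal/mol.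

The medium is the remaining variable. For acetonitrile, going from the gas phase to a conductor-like polarizable continuum model of acetonitrile at B3LYP-D3(BJ)/def2-SVP, in electronic energy, moves the barrier, counted from the reactant at its lowest located minimum, by 0.6 kcal/mol, which counts as about the same, and going from the gas phase to the SMD (solvation model based on density) continuum model of acetonitrile at B3LYP-D3(BJ)/def2-SVP, in electronic energy, moves the barrier, counted from the reactant at its lowest located minimum, by 0.1 kcal/mol, which counts as about the same. For toluene, going from the gas phase to a conductor-like polarizable continuum model of toluene at B3LYP-D3(BJ)/def2-SVP, in electronic energy, moves the barrier, counted from the reactant at its lowest located minimum, by 0.4 kcal/mol, which counts as about the same, and going from the gas phase to the SMD (solvation model based on density) continuum model of toluene at B3LYP-D3(BJ)/def2-SVP, in electronic energy, moves the barrier, counted from the reactant at its lowest located minimum, by 0.4 kcal/mol, which counts as about the same.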